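`[H]/N=[C:7]1/C[NH:2][CH2:6][N:1]1O`

The bonds in play, by label, are N2-C7, N1-C7, C6-N2 and C6-N1, in `[H]/N=[C:7]1/C[NH:2][CH2:6][N:1]1O>>O[N:1]=[CH2:6].[H]/N=[C:7]1/C[NH:2]1`. The steps of one class all share one pattern of changing bonds between the same elements; in this step a carbon-nitrogen bond forms, two carbon-nitrogen bonds break and a carbon-nitrogen single bond becomes a double bond; the members are steps that start from one molecule, taken from a public data set and computed anew. For the class it counts which bonds change and which of them share an atom, nothing else in the molecule; no member has more than 10 non-hydrogen atoms.

Reading the drawing for my notes: the reactant is a five-membered ring of N1, C6, N2, C7 and one unlabelled methylene carbon. N1 is a ring nitrogen carrying a hydroxyl group, bonded to C6 and C7. C6 is a methylene carbon between the two ring nitrogens. N2 is a secondary amine nitrogen with one hydrogen, bonded to C6 and the unlabelled methylene carbon. C7 is the ring carbon with the exocyclic imine: a double bond to a nitrogen that carries one hydrogen. Its ring neighbours are N1 and the unlabelled methylene carbon.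

N2 and C7 are both bonded to that methylene carbon, and N2-C7 forms between them. N1-C7 breaks, C6-N2 breaks, and C6-N1 rises to a double bond. At the saddle point N1, C6, N2 and C7 are the ring of four reacting atoms. One molecule gives two. In `[CH2:6]=[N:1]O`, the oxime of formaldehyde, C6 is a methylene end and N1 bears the hydroxyl group. In `[H]/N=[C:7]1/C[NH:2]1` the new ring has three members: N2, C7 and the methylene carbon. N2 bears its hydrogen and C7 the imine.

The two barriers are taken from the minimum at the reactant end of the path; one level serves throughout, B3LYP-D3(BJ)/def2-SVP, for geometries and harmonic frequencies too; free energies are for an ideal gas at 1 atm, 298.15 K; in this class one molecule passes through the saddle point. A Gibbs free energy of activation adds to the electronic barrier the changes in zero-point energy, thermal enthalpy and, times minus the temperature, entropy. In electronic energy the barrier is 92.2 kcal/mol, in free energy 87.0 kcal/mol: this step's correction comes to -5.2 kcal/mol. -0.9 kcal/mol is the entropy term by itself: translation and nearly all rotation of the single molecule carry through to the saddle point unchanged. Four in five of 156 counted steps of the class show a correction from -3.6 kcal/mol to -0.6 kcal/mol, median -1.9 kcal/mol; this step's correction lies under that range. With 1.9 kcal/mol taken off, the electronic barrier met the barrier in free energy within 1.7 kcal/mol in at least four of five counted steps; the same serves for a further step of the class. The rule's answer for this step is 90.3 kcal/mol, the calculated barrier 87.0 kcal/mol; they part by 3.3 kcal/mol: outside the margin.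

How often such an estimate holds was counted on some computed cases of the class; for further cases it may hold less often.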